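Notes to self, reading the structures. The diene is the same in both cases: `C/[CH:5]=[CH:7]/[CH:3]=[CH:6]/Cl`, with a methyl on C5, a chlorine on C6, and C7 and C3 between them. Its partner is an aldehyde, and here the two members part: `[O:9]=[CH:4]Cc1ccncc1` for the 4-pyridyl member, `[O:9]=[CH:4]CF` for the fluoro member. C4 is the carbonyl carbon, O9 is its oxygen, and both aldehydes carry a methylene on C4. The varied group sits on that methylene: one atom removed from C4, on no atom that gains or loses a bond. The reaction as drawn for the 4-pyridyl member is `C/[CH:5]=[CH:7]/[CH:3]=[CH:6]/Cl.c1cc(C[CH:4]=[O:9])ccn1>>C[C@@H:5]1[CH:7]=[CH:3][C@H:6](Cl)[C@H:4](Cc2ccncc2)[O:9]1`. C6-C4 forms and C5-O9 forms, closing a six-membered ring with O9 in it. C4-O9 drops to a single bond, C3-C7 rises to a double bond, and C6-C3 and C7-C5 each drop to a single bond. The transition state of each member is endo, with the reacting atoms in a ring of six atoms.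

The forecaster reasoned that fluorine would pull strongly on C4 through the single carbon spacer. It expected that pull to lower the accepting orbital of the carbon-oxygen double bond and bring the barrier down. The forecaster thought the pyridine ring would withdraw electrons more weakly through the saturated carbon. The forecaster judged that the pull of fluorine would outweigh any contact between the ring and the diene. The forecaster expected the fluoro member to have the lower barrier, and it guessed a figure for the gap.

Energies are given in electronic energy at ωB97M-V/def2-TZVP//B3LYP-D3(BJ)/def2-SVP in the gas phase and a barrier is counted from the separated molecules, unless something else is named. The blind forecast that the fluoro member would have the lower barrier does not hold: the barrier in electronic energy above the separated molecules at ωB97M-V/def2-TZVP//B3LYP-D3(BJ)/def2-SVP in the gas phase for the 4-pyridyl member, 19.2 kcal/mol, is lower than that for the fluoro member, 21.5 kcal/mol. On the size of the difference, the blind forecast of 1.5 kcal/mol for the gap by which the fluoro member would lie below the other, both barriers taken in electronic energy above the separated molecules at ωB97M-V/def2-TZVP//B3LYP-D3(BJ)/def2-SVP in the gas phase, came out 3.8 kcal/mol too large. Read from the fluoro member across to the 4-pyridyl member, the barrier in electronic energy above the separated molecules at ωB97M-V/def2-TZVP//B3LYP-D3(BJ)/def2-SVP in the gas phase of the 4-pyridyl member lies 2.3 kcal/mol below that of the fluoro member.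

Now the transition states. By bond order is meant the Wiberg bond order in the IAO basis, at B3LYP-D3(BJ)/def2-SVP. The methylene with the varied group hangs on C4. The bond to ask about next is C6-C4, and then C5-O9. Side by side, the two members are about the same in the C6-C4 distance, the C5-O9 distance, the mean share of their change in bond order that the two forming bonds have made and the synchronicity, all at the transition state. As for where the saddle point sits on the path, the transition state is central in both members. For the end of the step, the reaction energy in electronic energy between the separate, relaxed molecules of the two sides at ωB97M-V/def2-TZVP//B3LYP-D3(BJ)/def2-SVP in the gas phase for the fluoro member, -30.9 kcal/mol, and that for the 4-pyridyl member, -31.0 kcal/mol, are about the same. A second pair of barriers goes beside the first: the barrier in electronic energy above the separated molecules at B3LYP-D3(BJ)/def2-SVP in the gas phase for the 4-pyridyl member, 12.5 kcal/mol, is lower than that for the fluoro member, 15.9 kcal/mol.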